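Can you walk me through which bonds change in these two reactions, and what the calculation makes of each?

Start with the bonds that form or break, and with the drawings that show them: the first reaction is `C[C:6](=[CH2:8])/[C:10](O)=[CH:3]/N.C[CH3:12]>>C[C:6]([CH3:8])=[C:10](O)[CH:3](N)[CH2:12]C`, and the second reaction is `O[CH:7]=[O:11].C/[CH:9]=[CH:2]\N>>C[CH:9]1[O:11][CH:7](O)[CH:2]1N`.

In the first reaction two bonds form and one breaks. The molecule on the left of that drawing is a chain of four carbons joined as a diene: C8 is a methylene end, doubly bonded to C6; C6 carries a methyl group and is singly bonded to C10; C10 carries a hydroxyl group and is doubly bonded to C3; and C3 carries an amino group. Its partner is ethane, two carbons and six hydrogens; the notation names one carbon C12, and one hydrogen on that carbon is called H12 here. C12-H12 breaks. H12 goes to C8, where C8-H12 forms, and C12 goes to C3, where C3-C12 forms. Each end of the diene has picked up something from ethane: the methylene end a hydrogen, the other end a carbon. Inside the diene the double bonds shift. C3-C10 drops to a single bond, C8-C6 drops to a single bond, and C10-C6 rises to a double bond. What stands on the right of the arrow is one open chain. C3 is now a saturated carbon holding the amino group and an ethyl group; C8 has become a second methyl group on C6; and the one double bond left joins C6 to C10, which keeps its hydroxyl group. The reacting atoms C12, H12, C8, C6, C10 and C3 form a ring of six atoms at the saddle point.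

The second reaction joins formic acid to an enamine. Formic acid has one carbon, C7, which bears a hydrogen and a hydroxyl group and is doubly bonded to O11. The enamine is a double bond between C9 and C2, with a methyl group on C9 and an amino group on C2. Here two bonds form and none breaks. C2-C7 forms between the carbon with the amino group and the carbon of the acid, and C9-O11 forms between the carbon with the methyl group and the doubly bonded oxygen. C2-C9 drops to a single bond and C7-O11 drops to a single bond, and both remain in the product. The product is a ring of four atoms, three carbons and one oxygen, running from C9 to O11 to C7 to C2 and back to C9. C9 keeps its methyl group, C2 its amino group and C7 its hydroxyl group, while O11 goes from a doubly bonded oxygen to a ring oxygen bonded to two carbons. The reacting atoms C2, C7, O11 and C9 form a ring of four atoms at the saddle point. No hydrogen changes partners anywhere in this drawing: every bond to hydrogen on the left stands again on the right.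

Now lay the two drawings next to each other. Each has two molecules on the left of its arrow and one on the right, and each makes two new bonds between the partners. Every species is neutral as drawn. Each left-hand side holds two double bonds, both in one molecule in the first reaction and one in each molecule in the second. The first reaction keeps one double bond in its product, in a new place, and the second keeps none. The first product is an open chain, and the second is a ring. The new bonds are of different kinds: the first reaction makes one carbon-carbon and one carbon-hydrogen bond, and the second makes one carbon-carbon and one carbon-oxygen bond. Both drawings carry an amino group and a hydroxyl group through untouched, with no changing bond at the nitrogen or at the hydroxyl oxygen. Much else separates them too, from the size of the partners to the groups each bears.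

Counted off the two arrows, in the first reaction a hydrogen is among the atoms whose bonds form or break, in the second reaction none is; both start from two molecules and end as one; the two are paired because their electronic barriers lie within 5.0 kcal/mol, their heavy atoms within three, they share no molecule and are not of one class.

The level is ωB97M-V/def2-TZVP on geometries from B3LYP-D3(BJ)/def2-SVP in the gas phase throughout; each barrier is counted from the separated molecules. A frequency calculation at B3LYP-D3(BJ)/def2-SVP gives the zero-point and thermal terms; the temperature is 298.15 K.

Take the diene and ethane again, with H12 crossing from C12 to C8 and C3-C12 forming. The barrier of the first reaction, kind by kind, in kcal/mol: 57.3 (electronic energy), 55.1 (with zero-point energy), 54.6 (enthalpy), 66.0 (free energy, harmonic, 1 atm), 64.2 (free energy, low modes after Grimme, 1 M). For the second reaction, in kcal/mol: 57.0 in electronic energy, 57.8 with zero-point energy, 56.8 as an enthalpy, 70.5 as a free energy (harmonic, 1 atm), 68.5 as a free energy (low modes after Grimme, 1 M).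

Each drawing turns two molecules into one, with a single product on the right of each arrow. At 298.15 K a move of the standard state from 1 atm to 1 M takes 1.9 kcal/mol (RT ln 24.46) off both free-energy barriers: two molecules become one saddle point in each reaction. The low modes' treatment after Grimme moves the first reaction's barrier by +0.1 and the second's by -0.1 kcal/mol in the last step, apart from the standard state.

The two barriers, within 1.0 kcal/mol of each other in electronic energy, lie 4.3 kcal/mol apart in free energy (low modes after Grimme, 1 M), the second reaction's the higher. Zero-point energy changes the first reaction's barrier less the second's by -3.0, the step to enthalpy by +0.5, the step to free energy by -2.3 and the last step by +0.2 kcal/mol: -4.6 kcal/mol in all, from +0.3 kcal/mol in electronic energy to -4.3 kcal/mol in free energy (low modes after Grimme, 1 M); a plus raises the first reaction's barrier against the second's. Of the four steps zero-point energy moves the gap most; among pairs of this kind (a hydrogen at the changing bonds in one reaction alone; both from two molecules to one) drawn as this one is, computed alike, in which one step leads at all, it is that step in 57 of every 100. Zero-point energy shifts the first reaction's barrier by -2.2 and the second reaction's by +0.8 kcal/mol; 3.0 kcal/mol lies between the two steps, and the lower one is the first reaction's.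

C12-H12 breaks in the ethane on the left of the arrow, where it ties H12 to one of the molecule's two carbons. The first reaction has fifteen modes above 2,500 cm-1 in the two separate molecules and fourteen at the saddle point; the second has nine and nine; in both the first count equals the number of bonds to hydrogen atoms; in the first reaction one bond to hydrogen breaks, C12-H12, and one such mode is missing at the saddle point; in the second reaction none breaks and none is missing.

On both drawings, with the stretches of the bonds to hydrogen set apart from everything else, the first reaction's zero-point step has -4.2 from the modes above 2,500 cm-1 and +2.0 kcal/mol from all other modes together, the second's -0.3 and +1.1 kcal/mol: the part of the modes above 2,500 cm-1 is the lower in the first reaction, by 3.9 kcal/mol.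

With one hydrogen passing between carbons on the first drawing and a ring closing on the second, in this pair, as in 67 of 100 of its kind, the lower zero-point step is that of the reaction with a hydrogen among the atoms whose bonds form or break; here every pair of the kind is counted, whichever step leads, and only the two zero-point steps are compared.

The modes above 2,500 cm-1 are the stretches of the bonds to hydrogen; in the first reaction the hydrogen whose bond breaks has no such stretch at the saddle point, and that stretch's zero-point energy comes off the barrier; the modes above 2,500 cm-1 put 3.9 kcal/mol between the two zero-point steps, and all other modes together take back 0.9 kcal/mol of it.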